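The bonds that have to be broken in `C[n:7]1[n:2][n:4][c:1](-c2ccccc2-c2ccc(F)cc2)[n:5]1>>C[N-:7][N+:5]#[C:1]c1ccccc1-c1ccc(F)cc1.[N:2]#[N:4]` are C1-N4 and N7-N2, and no bond has to be made between atoms that start apart. The reactant is a neutral five-membered ring of four nitrogen atoms and one carbon atom; its ring atoms, in order, are N7, N2, N4, C1 and N5, with N5 joined back to N7. The pair N2 and N4 is tied to the rest of the ring by just those two bonds, one at each end. N7 carries a methyl group, the one group on any of the four nitrogen atoms. C1, the one ring carbon, has no hydrogen atom and carries a phenyl ring. On that phenyl ring, the ortho position beside the link to C1 holds a second benzene ring, which bears a fluorine atom para to its own link. N5 stands between C1 and N7 and carries no group. With both bonds gone, the ring is open and N2 and N4 leave as a molecule of dinitrogen, in which N2-N4 is a triple bond. What remains is an open chain in which C1-N5 is drawn as a triple bond, N5 bears a formal positive charge and N7 a formal negative charge.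

For this reaction's class there is a card (a summary in numbers, counted over reactions of one class), made from 35 reactions that we computed ourselves; as drawn, each is a loss of dinitrogen from a 2-substituted tetrazole to a nitrile imine; these reactions all start from a 2-methyl-5-phenyltetrazole with a group in the ortho position. Electronic energies throughout, at ωB97M-V/def2-TZVP//B3LYP-D3(BJ)/def2-SVP in the gas phase; barriers are measured from the minimum at the reactant end of the path. 50.4 kcal/mol is the card's median barrier, and 49.3 kcal/mol to 51.1 kcal/mol holds eight of ten of its barriers. The card's test on itself: each member is left out in turn and given the median of the others; the mean absolute error is 0.6 kcal/mol, and 100% of the estimates lie within two kcal/mol. This reaction's own estimate, made without it, is 50.4 kcal/mol. Computed for this reaction itself, the barrier is 50.4 kcal/mol. This barrier lies inside the span in which eight of ten of the card's barriers lie. The estimate meets the calculated barrier to the tenth; the card's mean error is 0.6 kcal/mol. At the saddle point, C1-N4: between 1.79 Å and 1.83 Å in eight of ten of the card's reactions, 1.81 Å by the card's estimate, 1.81 Å in the calculation; N7-N2: between 2.10 Å and 2.16 Å in eight of ten of the card's reactions, 2.13 Å by the card's estimate, 2.13 Å in the calculation.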